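Two bonds have to be made in `O=C1CC[N+:8](=[CH2:2])[N-:3]1.Fc1cccc([C:1]#[CH:6])c1>>O=C1CC[N:8]2[CH2:2][C:1](c3cccc(F)c3)=[CH:6][N:3]12`: C2-C1 and N3-C6. None has to be broken outright, yet two of the drawn bonds change. C2-N8 drops to a single bond, and the triple bond C1-C6 becomes a double bond. As drawn, from left to right, this step is a 1,3-dipolar cycloaddition of an azomethine imine to an alkyne.

In the left-hand molecule, a five-membered ring holds a carbonyl group, two methylene groups and two adjacent nitrogen atoms. N8 carries the positive formal charge and a double bond to the methylene carbon C2. N3 carries the negative formal charge and stands next to the carbonyl carbon. In the alkyne, C1 bears the fluorophenyl ring and C6 bears a hydrogen atom. The product holds two five-membered rings that share both nitrogen atoms, and the double bond C1-C6 carries the fluorophenyl ring at C1.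

The saddle point of this step and the minima on both sides were optimised at B3LYP-D3(BJ)/def2-SVP, and every other level here is a single point on those same structures. How high is the barrier at the level of the optimisation? What happens to that number when the structures stay and the level changes? And what separates the two sides of the equation at each level? For what comes next, unless something else is named, an energy here is an electronic energy at B3LYP-D3(BJ)/def2-SVP in the gas phase and a barrier is counted from the separated molecules.

The first change of level touches the functional and keeps the basis set. From B3LYP-D3(BJ)/def2-SVP to PBE0-D3(BJ)/def2-SVP//B3LYP-D3(BJ)/def2-SVP the barrier, counted from the separated molecules, falls by 2.0 kcal/mol; both barriers are in electronic energy in the gas phase. The second change touches both the functional and the basis set. From B3LYP-D3(BJ)/def2-SVP to ωB97X-D/6-311+G(d,p)//B3LYP-D3(BJ)/def2-SVP the barrier, counted from the separated molecules, rises by 4.1 kcal/mol; both barriers are in electronic energy in the gas phase.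

Now the barriers themselves, beginning with the level of the optimisation. The calculation starts from a 6.3 kcal/mol barrier above the separated molecules, in electronic energy at B3LYP-D3(BJ)/def2-SVP in the gas phase. On the same structures, the first single point gives a 4.3 kcal/mol barrier above the separated molecules, in electronic energy at PBE0-D3(BJ)/def2-SVP//B3LYP-D3(BJ)/def2-SVP in the gas phase. The second single point gives a 10.4 kcal/mol barrier above the separated molecules, in electronic energy at ωB97X-D/6-311+G(d,p)//B3LYP-D3(BJ)/def2-SVP in the gas phase.

What, then, separates the two ends of the step? The level of the optimisation yields a reaction energy that comes to -62.7 kcal/mol between the separate, relaxed molecules of the two sides, in electronic energy at B3LYP-D3(BJ)/def2-SVP in the gas phase. The first single point yields a reaction energy that comes to -72.1 kcal/mol between the separate, relaxed molecules of the two sides, in electronic energy at PBE0-D3(BJ)/def2-SVP//B3LYP-D3(BJ)/def2-SVP in the gas phase. The second single point yields a reaction energy that comes to -60.9 kcal/mol between the separate, relaxed molecules of the two sides, in electronic energy at ωB97X-D/6-311+G(d,p)//B3LYP-D3(BJ)/def2-SVP in the gas phase.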